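`FC(F)[C:2]#[N+:3][S-:9].CC(=O)O[CH:8]=[C:6](C)C`

Start with what the drawings show. One partner is the same in both reactions, `CC(=O)O[CH:8]=[C:6](C)C`: an alkene whose C8 carries the acetate oxygen and whose C6 carries two methyl groups. The other partner is a chain of carbon, nitrogen and sulfur, C2, N3 and S9, and here the two reactions part: C2 bears a difluoromethyl group in `FC(F)[C:2]#[N+:3][S-:9]` and a cyanomethyl group in `N#CC[C:2]#[N+:3][S-:9]`. In the first, two fluorine atoms stand on the carbon attached to C2; in the second, that carbon is a methylene and the cyano group stands on it. Nothing else differs. C2-C6 forms and S9-C8 forms, so the varied group sits directly on an atom that gains a bond. The product of the difluoromethyl member, `CC(=O)O[C@@H]1SN=C(C(F)F)C1(C)C`, is a five-membered ring of carbon, nitrogen and sulfur atoms.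

What should one group do to a barrier? The forecaster reasoned that the alkene would give electrons into the empty orbital of its partner. It argued that anything lowering that orbital should lower the barrier. Fluorines, mistakenly taken to be right beside C2, were expected to pull harder than a cyano group set off by a methylene; in fact the fluorines too are set off by a saturated carbon. The forecaster expected the difluoromethyl group to give back some of that advantage as C2 approaches C6. It concluded that the difluoromethyl member would have the lower barrier and that the gap would be what remained after that give-back.

The level is ωB97M-V/def2-TZVP//B3LYP-D3(BJ)/def2-SVP in the gas phase and the energies are given in electronic energy, unless something else is named; a barrier is counted from the separated molecules. On the order of the two barriers, the blind forecast that the difluoromethyl member would have the lower barrier holds: the barrier in electronic energy above the separated molecules at ωB97M-V/def2-TZVP//B3LYP-D3(BJ)/def2-SVP in the gas phase for the cyanomethyl member, 9.2 kcal/mol, is higher than that for the difluoromethyl member, 7.8 kcal/mol. The blind forecast of 1.2 kcal/mol for the gap by which the difluoromethyl member would lie below the other, both barriers taken in electronic energy above the separated molecules at ωB97M-V/def2-TZVP//B3LYP-D3(BJ)/def2-SVP in the gas phase, came out 0.2 kcal/mol too small, which counts as a hit. What has the swap of one group done, counted from member to member? The barrier in electronic energy above the separated molecules at ωB97M-V/def2-TZVP//B3LYP-D3(BJ)/def2-SVP in the gas phase of the difluoromethyl member lies 1.4 kcal/mol below that of the cyanomethyl member.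

A gap in energy says nothing yet about the structures at the saddle point. What has to be known is how each bond stands there. By bond order is meant the Wiberg bond order in the IAO basis, at B3LYP-D3(BJ)/def2-SVP. Where on the path does the saddle point lie? The transition state is early in both members. The varied group stands on C2. How far has C2-C6 come in each member, how far has S9-C8 come at the other end of the chain, and how evenly do the two bonds change? The two members are about the same in the mean share of their change in bond order that the two forming bonds have made, the share of its change in bond order that C2-C6 has made, the share of its change in bond order that S9-C8 has made and the synchronicity, all at the transition state.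

Where does each step end, once the ring is closed? The reaction energy in electronic energy between the separate, relaxed molecules of the two sides at ωB97M-V/def2-TZVP//B3LYP-D3(BJ)/def2-SVP in the gas phase for the difluoromethyl member, -61.0 kcal/mol, is lower than that for the cyanomethyl member, -58.9 kcal/mol. A last question: what do the two barriers come to at the geometry's own level? The barrier in electronic energy above the separated molecules at B3LYP-D3(BJ)/def2-SVP in the gas phase for the cyanomethyl member, 3.9 kcal/mol, is higher than that for the difluoromethyl member, 1.4 kcal/mol.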